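`COC(=O)OC[C:3]#[CH:6].C[S:7][OH:2]`

Start with the drawing. The alkyne has two reacting carbons: C6 carries one hydrogen, and C3 carries a methylene group whose oxygen belongs to a methyl carbonate. In the other molecule, S7 carries a methyl group and O2, and O2 carries H2. Here is the reaction: `COC(=O)OC[C:3]#[CH:6].C[S:7][OH:2]>>COC(=O)OC/[CH:3]=[CH:6]/[S@:7](C)=[O:2]`. I read off the changes one at a time. C3-H2 forms. C6-S7 forms. O2-H2 breaks. C3-C6 is triple on the left and double on the right. S7 keeps its methyl group and O2, and S7-O2 is single on the left and double on the right.

The step drawn here, read from left to right, is a syn addition of a sulfenic acid to an alkyne over five centres, giving the vinyl sulfoxide.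

Now I fix the geometry. The saddle point and the minima on both sides were optimised at B3LYP-D3(BJ)/def2-SVP. Every other level here is a single point on those geometries. That leaves me with four questions. How high is the barrier at the level of the geometry? What does each other level give for this one saddle point? What reaction energy goes with each level? And how far does each barrier stand from the first one?

The setting, unless another is named: electronic energy, B3LYP-D3(BJ)/def2-SVP, the gas phase, with a barrier measured from the separated molecules. I begin there: the step has a barrier that comes to 5.3 kcal/mol in electronic energy above the separated molecules at B3LYP-D3(BJ)/def2-SVP in the gas phase.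

Now the other levels, one functional after another, and within a functional one basis set after another. The first name stays and the basis set changes: the saddle point carries a barrier that comes to 7.8 kcal/mol in electronic energy above the separated molecules at B3LYP-D3(BJ)/def2-TZVP//B3LYP-D3(BJ)/def2-SVP in the gas phase. I go on to the next name and take its two basis sets in turn. One of them gives a barrier that comes to 10.6 kcal/mol in electronic energy above the separated molecules at M06-2X/6-31G(d)//B3LYP-D3(BJ)/def2-SVP in the gas phase. The other gives a barrier that comes to 13.7 kcal/mol in electronic energy above the separated molecules at M06-2X/6-311+G(d,p)//B3LYP-D3(BJ)/def2-SVP in the gas phase. One name remains, and for this saddle point it gives a barrier that comes to 11.0 kcal/mol in electronic energy above the separated molecules at ωB97M-V/def2-TZVP//B3LYP-D3(BJ)/def2-SVP in the gas phase.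

Now the product side, in the same order. I start from the level of the geometry, with a reaction energy that comes to -28.2 kcal/mol in electronic energy between the separate, relaxed molecules of the two sides at B3LYP-D3(BJ)/def2-SVP in the gas phase. The next entry is a reaction energy that comes to -34.8 kcal/mol in electronic energy between the separate, relaxed molecules of the two sides at B3LYP-D3(BJ)/def2-TZVP//B3LYP-D3(BJ)/def2-SVP in the gas phase. Then I write down a reaction energy that comes to -28.5 kcal/mol in electronic energy between the separate, relaxed molecules of the two sides at M06-2X/6-31G(d)//B3LYP-D3(BJ)/def2-SVP in the gas phase. After that comes a reaction energy that comes to -22.6 kcal/mol in electronic energy between the separate, relaxed molecules of the two sides at M06-2X/6-311+G(d,p)//B3LYP-D3(BJ)/def2-SVP in the gas phase. My row closes with a reaction energy that comes to -33.4 kcal/mol in electronic energy between the separate, relaxed molecules of the two sides at ωB97M-V/def2-TZVP//B3LYP-D3(BJ)/def2-SVP in the gas phase.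

One question is left: the distance of each barrier from the level of the geometry. I keep the same order. To begin, set against B3LYP-D3(BJ)/def2-SVP, B3LYP-D3(BJ)/def2-TZVP//B3LYP-D3(BJ)/def2-SVP raises the barrier, counted from the separated molecules, by 2.5 kcal/mol; both barriers are in electronic energy in the gas phase. Next, set against B3LYP-D3(BJ)/def2-SVP, M06-2X/6-31G(d)//B3LYP-D3(BJ)/def2-SVP raises the barrier, counted from the separated molecules, by 5.3 kcal/mol; both barriers are in electronic energy in the gas phase. Then, set against B3LYP-D3(BJ)/def2-SVP, M06-2X/6-311+G(d,p)//B3LYP-D3(BJ)/def2-SVP raises the barrier, counted from the separated molecules, by 8.4 kcal/mol; both barriers are in electronic energy in the gas phase. Finally, set against B3LYP-D3(BJ)/def2-SVP, ωB97M-V/def2-TZVP//B3LYP-D3(BJ)/def2-SVP raises the barrier, counted from the separated molecules, by 5.7 kcal/mol; both barriers are in electronic energy in the gas phase.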